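`COC(=O)[CH:8]=[N+:3]=[N-:6].COC(=O)C[C:5]#[CH:2]`

The ring in which the bonds change holds five atoms, C8, N3 and N6 from the diazo compound and C5 and C2 from the alkyne: `COC(=O)[CH:8]=[N+:3]=[N-:6].COC(=O)C[C:5]#[CH:2]>>COC(=O)C[C:5]1=[CH:2][C@H:8](C(=O)OC)[N:3]=[N:6]1`. The diazo compound is methyl diazoacetate. Its carbon C8 carries one hydrogen and a methyl ester group and is double-bonded to N3, the nitrogen with the formal positive charge, while N6 stands at the end of the chain with the formal negative charge. The alkyne is a terminal one: C2 carries the hydrogen of the triple bond, and C5 carries a methylene group that leads on to a second methyl ester group. The two molecules join at both ends of the three-atom diazo unit: C8-C2 forms between the diazo carbon and the hydrogen-bearing alkyne carbon, and N6-C5 forms between the nitrogen end and the carbon with the methylene group. C8-N3 drops to a single bond, and C2-C5 goes from a triple to a double bond. The product has a new five-membered ring with one carbon-carbon and one nitrogen-nitrogen double bond and no formal charges, and C8 is now a saturated ring carbon bearing its hydrogen and ester group.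

48 reactions that we have computed ourselves make up a card (a summary in numbers, counted over reactions of one class) of this reaction's class: each is, as drawn, a 1,3-dipolar cycloaddition of a diazo compound to an alkyne; all of them pair a diazo compound with a terminal alkyne; of each the card counts the path that bonds the substituted carbon of the alkyne to the nitrogen end of the dipole. Among the card's reactions the group on the diazo carbon and the group on the triple bond change; that is all in which they differ as drawn. The level is ωB97M-V/def2-TZVP//B3LYP-D3(BJ)/def2-SVP in the gas phase, the energies are electronic, and a barrier counts from the separated molecules. With 15.1 kcal/mol as their median, eight of ten of the card's barriers fall between 11.1 kcal/mol and 18.4 kcal/mol. For a member left out, the estimate by the others' median lies 2.2 kcal/mol from its calculated barrier on the mean; it comes within two kcal/mol for 44% of the members. The estimate for this reaction is 15.1 kcal/mol: the median of the members beside it. This reaction's calculated barrier is 18.8 kcal/mol. The range of eight in ten of the card's barriers has this one over its upper end. At 3.7 kcal/mol too low, the estimate's miss is larger than the card's mean error of 2.2 kcal/mol. At the saddle point, for C8-C2 eight of ten of the card's reactions have 2.15 Å to 2.25 Å, the card estimates 2.21 Å, and the calculation gives 2.20 Å; for N6-C5 eight of ten of the card's reactions have 2.30 Å to 2.54 Å, the card estimates 2.39 Å, and the calculation gives 2.30 Å.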